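The bonds to be made and broken can be read from the drawing, by their atom labels: `C[C:4]#[N+:9][S-:3].N#CC/[N:8]=[CH:1]/c1ccccc1>>C[C:4]1=[N:9][S:3][C@H:1](c2ccccc2)[N:8]1CC#N`. As drawn, from left to right, this step is a 1,3-dipolar cycloaddition of a nitrile sulfide to an imine. Two bonds have to be made, C4-N8 and S3-C1, and the drawing shows none that comes apart outright. On the left stands the nitrile sulfide `C[C:4]#[N+:9][S-:3]`, whose reacting chain runs from C4 through N9 to S3. A methyl group sits on C4, C4 and N9 share a triple bond, N9 carries the formal plus charge, and S3, at the end of the chain, carries the formal minus charge. Its partner is the imine `N#CC/[N:8]=[CH:1]/c1ccccc1`, with a double bond between N8 and C1. N8 bears a cyanomethyl group, a methylene carbon with a cyano group on it. C1 bears a phenyl ring and one hydrogen. The right side is one neutral molecule, `C[C:4]1=[N:9][S:3][C@H:1](c2ccccc2)[N:8]1CC#N`, with no formal charges left in the drawing and a five-membered ring made of C4, N9, S3, C1 and N8. C4-N8 forms between the carbon holding the methyl group and the nitrogen holding the cyanomethyl group. S3-C1 forms between the end sulfur and the imine carbon holding the phenyl ring. N8-C1 drops to a single bond. C4-N9 is a triple bond on the left and a double bond on the right, the one double bond in the ring. C1 ends up with four different substituents, namely hydrogen, the phenyl ring, S3 and N8, and the product is drawn as a single enantiomer with a defined configuration at that carbon. A reaction energy is the difference between the separate, relaxed molecules of the two sides; one set of geometries, optimised at B3LYP-D3(BJ)/def2-SVP, serves both levels; the comparison is of electronic energies in the gas phase. This step's reaction energy is -38.8 kcal/mol at B3LYP-D3(BJ)/def2-SVP and -34.3 kcal/mol at B3LYP-D3(BJ)/def2-TZVP; the shift is +4.5 kcal/mol. In this class, with 69 steps counted, shifts run from +3.6 kcal/mol to +6.6 kcal/mol in eight cases of ten, with a median of +5.1 kcal/mol; among those counted, this step lies inside that span. As to a further step of the class, its reaction energy at B3LYP-D3(BJ)/def2-SVP plus 5.1 kcal/mol stands for the one at B3LYP-D3(BJ)/def2-TZVP, give or take 1.5 kcal/mol, as far as that span reaches from the median; the margin is on the shift between the two levels alone, not on how accurate either level is. Worked on this step, -38.8 kcal/mol plus 5.1 kcal/mol makes -33.7 kcal/mol, against -34.3 kcal/mol at B3LYP-D3(BJ)/def2-TZVP, 0.6 kcal/mol away, inside the margin. B3LYP-D3(BJ)/def2-TZVP puts this step's reaction energy too high: on the same geometries ωB97M-V/def2-TZVP gives -44.2 kcal/mol.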